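Student: How high is the barrier when `CC[S-:6]` meets `C[CH:1](C)[Cl:9]`, and what exactly does that number refer to?

Tutor: Look at the drawing before any energy. The sulfur S6 carries the negative charge and has a single ethyl group on it. The carbon C1 bears two methyl groups, one hydrogen and the chlorine Cl9. In the products, `CC[S:6][CH:1](C)C` and `[Cl-:9]`, S6-C1 is a new bond and C1-Cl9 is lost, and the charge now sits on Cl9.

A forecaster who saw only these structures argued as follows. The forecaster reasoned that the thiolate would be a soft, polarizable nucleophile that the polar aprotic medium would leave reactive. It reasoned that the two methyl groups on the attacked carbon should make the approach costlier than at a primary halide. The forecaster judged chloride to be a moderately good leaving group, so that the barrier would not be very low. For the reaction energy, the forecaster argued that trading a thiolate for a neutral thioether and a small, well stabilised halide ion should release energy to a moderate degree.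

Now a barrier needs a convention, and here it is: barriers are counted from the separated molecules; the geometries were optimised in that medium too; unless something else is named they are given in electronic energy, in a conductor-like polarizable continuum model of acetonitrile, at ωB97M-V/def2-TZVP//B3LYP-D3(BJ)/ma-def2-SVP (with p functions on hydrogen). For this step the calculation gives a barrier in electronic energy above the separated molecules at ωB97M-V/def2-TZVP//B3LYP-D3(BJ)/ma-def2-SVP (with p functions on hydrogen) in a conductor-like polarizable continuum model of acetonitrile that comes to 16.0 kcal/mol. On the height of that climb, the blind forecast of 20.0 kcal/mol for the barrier in electronic energy above the separated molecules at ωB97M-V/def2-TZVP//B3LYP-D3(BJ)/ma-def2-SVP (with p functions on hydrogen) in a conductor-like polarizable continuum model of acetonitrile lies 4.0 kcal/mol over the calculated value. Across the whole step the computed result is a -31.7 kcal/mol reaction energy in electronic energy between the separate, relaxed molecules of the two sides at ωB97M-V/def2-TZVP//B3LYP-D3(BJ)/ma-def2-SVP (with p functions on hydrogen) in a conductor-like polarizable continuum model of acetonitrile. The blind forecast of -16.0 kcal/mol for the reaction energy in electronic energy between the separate, relaxed molecules of the two sides at ωB97M-V/def2-TZVP//B3LYP-D3(BJ)/ma-def2-SVP (with p functions on hydrogen) in a conductor-like polarizable continuum model of acetonitrile lies 15.7 kcal/mol over the calculated value.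

The same saddle point can be quoted at other levels of theory: with the saddle point and the minima on both sides kept as optimised at B3LYP-D3(BJ)/ma-def2-SVP (with p functions on hydrogen), the barrier in electronic energy above the separated molecules in a conductor-like polarizable continuum model of acetonitrile comes to 9.7 kcal/mol at B3LYP-D3(BJ)/ma-def2-SVP (with p functions on hydrogen), 16.4 kcal/mol at M06-2X/def2-TZVP, 14.4 kcal/mol at PBE0-D3(BJ)/def2-TZVP, 16.9 kcal/mol at ωB97X-D/def2-TZVP and 16.0 kcal/mol at ωB97M-V/def2-TZVP.

The medium is the other thing that was varied. For dichloromethane, going from the gas phase to a conductor-like polarizable continuum model of dichloromethane at B3LYP-D3(BJ)/ma-def2-SVP (with p functions on hydrogen), both on the geometries optimised in a conductor-like polarizable continuum model of acetonitrile, in electronic energy, raises the barrier, counted from the separated molecules, by 13.4 kcal/mol. For acetonitrile, going from the gas phase to a conductor-like polarizable continuum model of acetonitrile at B3LYP-D3(BJ)/ma-def2-SVP (with p functions on hydrogen), both on the geometries optimised in a conductor-like polarizable continuum model of acetonitrile, in electronic energy, raises the barrier, counted from the separated molecules, by 14.7 kcal/mol. For the water model, going from the gas phase to a conductor-like polarizable continuum model of water at B3LYP-D3(BJ)/ma-def2-SVP (with p functions on hydrogen), both on the geometries optimised in a conductor-like polarizable continuum model of acetonitrile, in electronic energy, raises the barrier, counted from the separated molecules, by 15.0 kcal/mol.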